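Here is the drawing: `FC(F)(F)c1ccc[n:4][c:3]1[N:8]=[N+:2]=[N-:1]>>FC(F)(F)c1ccc[n:4]2[n:1][n:2][n:8][c:3]12`. On the left, C3 is a ring carbon with N4 as one ring neighbour. The azide chain hangs on C3 through N8, runs on to N2 and ends at N1. The trifluoromethyl group stands on the other ring neighbour of C3. N4 carries no substituent on the left, and as drawn N2 has a formal plus charge and N1 a formal minus charge. On the right those charges are gone. No atom leaves and none comes in, so the two sides hold the same atoms. The new bond N4-N1 closes a five-membered ring of N4, N1, N2, N8 and C3, fused to the original six-membered ring, and the trifluoromethyl group stays where it was.

As drawn, from left to right, this step is an azide-tetrazole ring closure.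

As a synthetic chemist I want three things from this calculation. How high is the barrier on the way to N4-N1? Where does the closed ring stand against the open azide? And how far does each number differ from one level of theory to the next?

The saddle point and the minima on both sides were optimised at B3LYP-D3(BJ)/def2-SVP. Every other level below is a single point on those same structures. Barriers are counted from the reactant at its lowest located minimum; unless something else is named they are given in electronic energy, in the gas phase, at B3LYP-D3(BJ)/def2-SVP. For the step as a whole, the calculation gives a barrier in electronic energy above the reactant at its lowest located minimum at B3LYP-D3(BJ)/def2-SVP in the gas phase that comes to 21.0 kcal/mol. Between the open azide and the closed ring it finds a reaction energy of 2.4 kcal/mol in electronic energy between the separate, relaxed molecules of the two sides at B3LYP-D3(BJ)/def2-SVP in the gas phase.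

Next come two single points from one functional with two basis sets. The first of the two yields a barrier in electronic energy above the reactant at its lowest located minimum at M06-2X/6-31G(d)//B3LYP-D3(BJ)/def2-SVP in the gas phase that comes to 21.6 kcal/mol. For the two ends of the step, the same single point has a reaction energy of -3.7 kcal/mol in electronic energy between the separate, relaxed molecules of the two sides at M06-2X/6-31G(d)//B3LYP-D3(BJ)/def2-SVP in the gas phase. In electronic energy in the gas phase, the change from B3LYP-D3(BJ)/def2-SVP to M06-2X/6-31G(d)//B3LYP-D3(BJ)/def2-SVP moves the barrier, counted from the reactant at its lowest located minimum, by 0.6 kcal/mol, which counts as about the same.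

Now the second basis set, which brings a barrier in electronic energy above the reactant at its lowest located minimum at M06-2X/6-311+G(d,p)//B3LYP-D3(BJ)/def2-SVP in the gas phase that comes to 23.1 kcal/mol. The two ends of the step now stand at a reaction energy of -0.9 kcal/mol in electronic energy between the separate, relaxed molecules of the two sides at M06-2X/6-311+G(d,p)//B3LYP-D3(BJ)/def2-SVP in the gas phase. In electronic energy in the gas phase, the change from B3LYP-D3(BJ)/def2-SVP to M06-2X/6-311+G(d,p)//B3LYP-D3(BJ)/def2-SVP raises the barrier, counted from the reactant at its lowest located minimum, by 2.1 kcal/mol.

That leaves two other functionals, each with its own basis set. The first of these has a barrier in electronic energy above the reactant at its lowest located minimum at ωB97X-D/def2-SVP//B3LYP-D3(BJ)/def2-SVP in the gas phase that comes to 22.2 kcal/mol. Its figure for the open azide and the closed ring is a reaction energy of -1.8 kcal/mol in electronic energy between the separate, relaxed molecules of the two sides at ωB97X-D/def2-SVP//B3LYP-D3(BJ)/def2-SVP in the gas phase. In electronic energy in the gas phase, the change from B3LYP-D3(BJ)/def2-SVP to ωB97X-D/def2-SVP//B3LYP-D3(BJ)/def2-SVP raises the barrier, counted from the reactant at its lowest located minimum, by 1.2 kcal/mol.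

The final single point returns a barrier in electronic energy above the reactant at its lowest located minimum at ωB97M-V/def2-TZVP//B3LYP-D3(BJ)/def2-SVP in the gas phase that comes to 20.5 kcal/mol. Its figure for the same pair of structures is a reaction energy of -3.3 kcal/mol in electronic energy between the separate, relaxed molecules of the two sides at ωB97M-V/def2-TZVP//B3LYP-D3(BJ)/def2-SVP in the gas phase. In electronic energy in the gas phase, the change from B3LYP-D3(BJ)/def2-SVP to ωB97M-V/def2-TZVP//B3LYP-D3(BJ)/def2-SVP moves the barrier, counted from the reactant at its lowest located minimum, by 0.5 kcal/mol, which counts as about the same.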